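`O=[N+]([O-])c1cccc([N:7]=[N+:2]=[N-:9])c1.C[C:5]#[CH:6]`

Which bonds have to be made and broken between N7, N9, C5 and C6 in the reaction `O=[N+]([O-])c1cccc([N:7]=[N+:2]=[N-:9])c1.C[C:5]#[CH:6]>>C[c:5]1[n:7](-c2cccc([N+](=O)[O-])c2)[n:2][n:9][cH:6]1`?

The step drawn here, read from left to right, is a 1,3-dipolar cycloaddition of an azide to an alkyne.

Two bonds have to be made, N7-C5 and N9-C6, and the drawing shows none broken. The azide is a chain of three nitrogens. N7 carries the aryl ring, N2 in the middle carries the formal positive charge, and N9 at the free end carries the formal negative charge; N7-N2 and N2-N9 are both drawn as double bonds. The aryl ring is a benzene ring with a nitro group meta to N7. The alkyne is propyne, whose triple bond C5-C6 has a methyl group on C5 and a hydrogen on C6. The atoms N7, N2, N9, C6 and C5 form a ring of five atoms at the saddle point. The product holds a new five-membered ring of three nitrogens and two carbons, closed by N7-C5 and N9-C6, and the former double and triple bonds are now bonds of that ring. In it the aryl-bearing N7 stands next to the methyl-bearing C5, C6 bears its hydrogen, and N2 and N9 carry neither a substituent nor a formal charge.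

In this class two molecules meet at the saddle point; level, geometries and harmonic frequencies: B3LYP-D3(BJ)/def2-SVP, gas phase; both barriers count from the separated molecules.

A barrier with zero-point energy is the electronic barrier plus the change in the energy that vibrations retain at absolute zero.

This step has an electronic barrier of 13.2 kcal/mol; with zero-point energy it stands at 14.1 kcal/mol: a correction of +0.9 kcal/mol.

177 of this class's steps give a median correction of +0.7 kcal/mol; their middle four fifths span +0.5 kcal/mol to +0.9 kcal/mol; the step told here lies at the upper end of that range.

With 0.7 kcal/mol added, the electronic barrier met the barrier with zero-point energy within 0.2 kcal/mol in at least four of five counted steps; the same serves for a further step of the class.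

On this step the rule predicts 13.9 kcal/mol, the calculation finds 14.1 kcal/mol, 0.2 kcal/mol away, inside the margin.

How often such an estimate holds was counted on some computed cases of the class; for further cases it may hold less often.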